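`C/[CH:6]=[CH:7]/N.C[CH:9](C)[CH:5]=O`

Amino and methyl groups sit on the two alkene carbons of the enamine in this step, the amino group on C7 and the methyl group on C6, and each of these carbons also bears one hydrogen; the partner is an aldehyde whose carbonyl carbon C5 bears the oxygen and one hydrogen and is bonded to C9, which carries two methyl groups and one hydrogen: `C/[CH:6]=[CH:7]/N.C[CH:9](C)[CH:5]=O>>C[CH:6]([CH:5]=O)[CH:7](N)[CH:9](C)C`. What is called its class here: steps of two public data sets, computed anew, whose bonds form, break and change in order between the same elements and in the same pattern as this one's. Four carbons take part: C5 and C9 of the aldehyde, C6 and C7 of the enamine. Two bonds form and one breaks. C9-C7 forms, joining the branched carbon of the aldehyde to the carbon that bears the amino group. C5-C6 forms, joining the carbonyl carbon to the carbon that bears the methyl group. C9-C5 breaks, which parts the aldehyde into two units, and C7-C6 drops to a single bond. Both new bonds and the broken bond are carbon-carbon bonds, and no hydrogen changes its place. The bonds at the nitrogen and at the carbonyl oxygen stay as drawn. All three molecules as drawn are open chains. At the saddle point the reacting atoms C5, C6, C7 and C9 form a ring of four atoms. The product is again an aldehyde: C6 now bears the formyl carbon C5 beside its methyl group and hydrogen, and C7 bears the isopropyl carbon C9 beside its amino group and hydrogen. Geometries from B3LYP-D3(BJ)/def2-SVP; on them electronic energies in the gas phase, barriers from the separated molecules. From M06-2X/def2-TZVP to ωB97M-V/def2-TZVP this step's barrier goes from 55.2 kcal/mol to 55.8 kcal/mol: by +0.6 kcal/mol. The class's own record, 189 steps computed alike: a median move of +0.1 kcal/mol, eight of ten from -1.0 kcal/mol to +1.5 kcal/mol: this step lies inside that span. A small median move, +0.1 kcal/mol: what counts on a next step of this class computed alike is the allowance, 1.4 kcal/mol around the barrier at M06-2X/def2-TZVP with the median added: it held in eight of ten or more of these steps. On this step itself 55.2 kcal/mol with the median added gives 55.3 kcal/mol, 0.5 kcal/mol from the 55.8 kcal/mol at ωB97M-V/def2-TZVP: within that allowance; taken as it is, the barrier at M06-2X/def2-TZVP misses that at ωB97M-V/def2-TZVP by 0.6 kcal/mol; this step is one of the 189 steps counted.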